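Start with the groups on the reacting atoms, in the reaction as you see it drawn: `CCOC(=O)[C:7]1([S@@:9](C)=[O:1])CC[CH2:6]1>>CCOC(=O)[C:7]1=[CH:6]CC1.C[S:9][OH:1]`. The step drawn here, read from left to right, is a sulfoxide syn elimination. What sits on C7? Two ring bonds, an ethyl ester group joined through its carbonyl carbon, and the sulfur atom S9. And on S9? A methyl group and O1, which is drawn with a double bond to sulfur; S9 also has a defined configuration in the drawing. Now look next door. C6 is the ring neighbour of C7, and it carries two hydrogens, one of them named H6. The ring of the reactant has four carbon atoms, all joined by single bonds. How many molecules stand on the product side? Two. One is a cyclobutene with the ethyl ester group on a carbon of its double bond, and the other is a small molecule in which a methyl group and an oxygen sit on sulfur, with a single bond between sulfur and oxygen and a hydrogen on that oxygen. Which bonds are gone? C7-S9 breaks, and H6-C6 breaks. What is new? H6 passes from C6 to O1, H6-O1 forms, and C6-C7 rises to a double bond. The geometries come from B3LYP-D3(BJ)/def2-SVP and stay the same at both levels; reaction energies are differences between the separate, relaxed molecules of the two sides; the comparison is of electronic energies in the gas phase. From B3LYP-D3(BJ)/def2-SVP to ωB97M-V/def2-TZVP this step's reaction energy goes from 17.2 kcal/mol to 23.2 kcal/mol; the shift is +6.0 kcal/mol. Within the class, over 121 counted steps, the shift has its median at +6.0 kcal/mol; +4.6 kcal/mol to +7.3 kcal/mol holds eight of ten; this step, not one of those counted, lies inside that span. With a further step of this class in hand, its reaction energy at B3LYP-D3(BJ)/def2-SVP plus 6.0 kcal/mol stands for the one at ωB97M-V/def2-TZVP; 1.4 kcal/mol is the margin (how far that span reaches from its median); what the margin covers is the shift's spread among the counted steps, not the error of either level. On this step 17.2 kcal/mol plus 6.0 kcal/mol gives 23.2 kcal/mol, which is the value computed at ωB97M-V/def2-TZVP to the tenth; taken over unchanged, the value at B3LYP-D3(BJ)/def2-SVP would lie 6.0 kcal/mol from the one at ωB97M-V/def2-TZVP.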